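What changes in `CC/[N:7]=[C:8](\c1cccnc1)[N:4](C)[C:1](C)=O>>CC[N:7](/[C:8](c1cccnc1)=[N:4]/C)[C:1](C)=O`, and how sure a figure can I give for its barrier?

Two bonds are at stake: C1-N7 has to form and C1-N4 has to break. The step drawn here, read from left to right, is a 1,3-shift of an acyl group between the two nitrogens of an amidine.

Start with the reactant, `CC/[N:7]=[C:8](\c1cccnc1)[N:4](C)[C:1](C)=O`. Its carbon C8 carries a double bond to N7, a single bond to N4 and a pyridine ring, attached through a ring carbon meta to the ring nitrogen. N7 bears an ethyl group besides C8, and as drawn this ethyl group stands on the same side of the C8-N7 double bond as the pyridine ring. N4 is bonded to C8, to a methyl group and to an acetyl group, whose carbonyl carbon is C1. C1 bears its own methyl group and the carbonyl oxygen, and the step leaves both of these in place. The molecule is neutral, and the pyridine is its one ring.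

Two further bonds change their order between these same atoms. N4-C8 rises to a double bond, and C8-N7 drops to a single bond. The pyridine ring on C8, the ethyl group on N7 and the methyl group on N4 stay on their atoms.

The product, `CC[N:7]([C:1](C)=O)/[C:8](=[N:4]/C)c1cccnc1`, is an isomer of the reactant. Its new bond is C1-N7: N7 now bears the acetyl group, and N4 bears the methyl group and a double bond to C8. As drawn, that methyl group stands on the same side of the N4-C8 double bond as the pyridine ring.

Barriers from the reactant at its lowest located minimum, in electronic energy, in the gas phase, on geometries optimised at B3LYP-D3(BJ)/def2-SVP. Between B3LYP-D3(BJ)/def2-SVP and B3LYP-D3(BJ)/def2-TZVP this step's barrier moves by +0.4 kcal/mol: from 30.2 kcal/mol to 30.6 kcal/mol. Its class, 49 steps computed alike, has a median of +0.2 kcal/mol for that change, with eight of ten from -0.4 kcal/mol to +1.0 kcal/mol: this step lies inside that span. The class's median move, +0.2 kcal/mol, is small: what counts on a next step of this class computed alike is the allowance: the barrier at B3LYP-D3(BJ)/def2-SVP with the median added came within 0.8 kcal/mol of the barrier at B3LYP-D3(BJ)/def2-TZVP in eight of ten or more of these steps. For this step the sum is 30.4 kcal/mol and the barrier at B3LYP-D3(BJ)/def2-TZVP 30.6 kcal/mol: 0.2 kcal/mol apart, within the allowance; with nothing added the two barriers lie 0.4 kcal/mol apart; this step is one of the 49 steps counted.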